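The question: what happens to the bonds in `CC(=O)/[CH:8]=[CH:6]/[CH:3]=[CH2:5].C=C[CH:7]=[O:9]>>C=C[C@@H:7]1[C@H:8](C(C)=O)[CH:6]=[CH:3][CH2:5][O:9]1`, and how far apart do the two sides of this step stand?

As drawn, from left to right, this step is a hetero-Diels-Alder reaction of a diene with a heterodienophile.

Two bonds have to be made, C8-C7 and C5-O9. C8-C7 is a new bond from a carbon of the diene to the carbonyl carbon of the heterodienophile, and C5-O9 is a new bond from the methylene end of the diene to the carbonyl oxygen. No pair of bonded atoms comes apart, and the change in the old bonds is one of order: C8-C6 drops to a single bond, C3-C5 drops to a single bond, C7-O9 drops to a single bond, and C6-C3 rises to a double bond.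

The reactant side holds two molecules. The diene `[CH2:5]=[CH:3]/[CH:6]=[CH:8]/C(C)=O` is an open chain with an acetyl group on C8, the end of the diene that faces C5 across the chain. The heterodienophile `C=C[CH:7]=[O:9]` is propenal, an aldehyde whose carbonyl carbon C7 bears a vinyl group. The product side holds one molecule, `C=C[C@H:7]1[O:9][CH2:5][CH:3]=[CH:6][C@H:8]1C(C)=O`, a six-membered ring with one oxygen in it, O9. In that ring, C5 is a methylene carbon, and C7 and C8 are adjacent stereocentres, each drawn with a defined configuration.

Throughout this class two molecules become one; a reaction energy here is the product side's energy less the reactant side's, taken between the separate, relaxed molecules of the two sides; geometries, harmonic frequencies and energies are all computed at B3LYP-D3(BJ)/def2-SVP in the gas phase; 298.15 K, every species an ideal gas at 1 atm.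

This step has an electronic reaction energy of -17.7 kcal/mol; in free energy it stands at 0.9 kcal/mol: a correction of +18.6 kcal/mol.

+15.0 kcal/mol is the entropy term by itself: two freely moving molecules have become one, which trades translation and rotation for vibration; zero-point energy and thermal enthalpy make up the other +3.6 kcal/mol of the correction.

Whatever the class, over 22,021 computed steps in which two molecules become one, the largest with 28 non-hydrogen atoms, the corrections centre on a median of +18.1 kcal/mol, with four in five between +16.1 kcal/mol and +19.7 kcal/mol; for a similar step of a class not counted here: add 18.1 kcal/mol to its electronic reaction energy; margin 2.0 kcal/mol. That margin comes from the classes counted, most of them cycloadditions, and does not hold for every class: many steps that join two molecules add only about 15 kcal/mol.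

In this one class 648 steps are counted: median correction +18.7 kcal/mol, four fifths of them between +17.1 kcal/mol and +19.4 kcal/mol; this step's own correction lies inside that range.

Knowing the class sharpens the estimate: add 18.7 kcal/mol to the electronic reaction energy of a further step to reach the one in free energy, margin 1.6 kcal/mol (how far that range reaches from its median); neither margin says how accurate a reaction energy is at this level: each measures the spread of the correction.

On this step the coarser rule gives 0.4 kcal/mol against 0.9 kcal/mol computed: 0.5 kcal/mol apart, inside the coarser rule's margin of 2.0 kcal/mol.

The class's rule yields -17.7 kcal/mol plus 18.7 kcal/mol, that is 1.0 kcal/mol, and leaves 0.1 kcal/mol to the computed 0.9 kcal/mol: inside the class's margin of 1.6 kcal/mol; the nearer estimate is the class's.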